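`c1ccc([C:8]#[N+:3][CH2-:2])cc1.c1coc([C:1]#[N:6])n1>>c1ccc([C:8]2=[N:3][CH2:2][N:6]=[C:1]2c2ncco2)cc1`

`c1ccc([C:8]#[N+:3][CH2-:2])cc1.FC(F)(F)[C:1]#[N:6]>>FC(F)(F)[C:1]1=[N:6][CH2:2][N:3]=[C:8]1c1ccccc1`

One class holds both reactions shown: taken from left to right as drawn, either one is a 1,3-dipolar cycloaddition of a nitrile ylide to a cyano group.

Both reactions share one partner on the left-hand side, the nitrile ylide. It carries the phenyl group on C8, and C8 is triply bonded to N3, which is joined to C2, a methylene end. N3 bears the positive formal charge and C2 the negative one. The other left-hand partner is a nitrile in each case, with C1 triply bonded to N6: an oxazole ring stands on C1 in the oxazol-2-yl member, and three fluorine atoms on one carbon stand on C1 in the trifluoromethyl member. The right-hand side of each member is one neutral molecule. That molecule contains a five-membered ring. Its ring atoms run from C8 through N3, C2, N6 and C1 back to C8, with N3 doubly bonded to C8 and N6 doubly bonded to C1. The same two bonds form in both members: C8-C1 and C2-N6. No bond breaks. C1-N6 drops to a double bond, and the triple bond of the ylide appears as a double bond on the right-hand side. The one group that is changed is the substituent on C1, oxazol-2-yl in one member and trifluoromethyl in the other. On the left-hand side it stands on the cyano carbon C1, and on the right-hand side on the ring carbon C1: on both sides directly on an atom whose bonds change.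

Both reaction energies are defined alike: the difference between the separate, relaxed molecules of the two sides, with the left-hand side subtracted; two reaction energies within 1.0 kcal/mol of each other are too close to call; otherwise the more negative one is named as the lower; neither the kind of energy nor the level changes: each number is an electronic reaction energy at B3LYP-D3(BJ)/def2-SVP; structures are not part of the comparison: reactants and products are the gas-phase ones in both media. The oxazol-2-yl member has a reaction energy of -65.3 kcal/mol in the gas phase, the trifluoromethyl member one of -70.6 kcal/mol; the two differ by 5.3 kcal/mol, with the trifluoromethyl member the lower. In a conductor-like polarizable continuum model of toluene the reaction energy of the oxazol-2-yl member is -64.4 kcal/mol and that of the trifluoromethyl member -70.7 kcal/mol; the two differ by 6.3 kcal/mol, with the trifluoromethyl member the lower. Run the trifluoromethyl member's reaction forwards and the oxazol-2-yl member's backwards, on paper: the energy of that exchange is the trifluoromethyl member's reaction energy less the oxazol-2-yl member's. The oxazol-2-yl member's reaction energy shifts by +0.9 kcal/mol between the gas phase and the conductor-like model of toluene; the trifluoromethyl member's shifts by -0.1 kcal/mol: the difference goes from -5.3 kcal/mol to -6.3 kcal/mol, a change of 1.0 kcal/mol. In this class, where 38 pairs of 30 reactions are counted, by size, reaction energies shift by 1.2 kcal/mol in the median and differences change by 0.2 kcal/mol; eight in ten differences change by no more than 1.0 kcal/mol; a lower member can be named in the gas phase in 27 pairs: in the conductor-like model of toluene the same member is lower in 24, the other in none, and the call is too close in 3; this pair was itself counted. For a pair of the class that was not counted, take the difference in the conductor-like model of toluene to be its value in the gas phase: within 1.0 kcal/mol of that value eight times out of ten; the lower member stays the lower in 24 of 27 pairs that can be ranked; the 0.2 kcal/mol of a difference compares with 1.2 kcal/mol for a reaction energy on its own: at least double; the 1.0 kcal/mol reflects how the differences scatter, not how accurate the continuum model is. This pair: a change of 1.0 kcal/mol in the difference, within the 1.0 kcal/mol that covers eight pairs in ten; and the trifluoromethyl member keeps the lower reaction energy from the gas phase to the conductor-like model of toluene.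

How often such an estimate holds was counted on some computed cases of the class; for further cases it may hold less often.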